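The ring of reacting atoms at the saddle point of `[CH2:9]=[S+:2][O-:1].C/[CH:4]=[CH:7]\C(F)(F)F>>C[C@H:4]1[CH2:9][S:2][O:1][C@H:7]1C(F)(F)F` has five members: C9, S2 and O1 from one molecule, C4 and C7 from the other. As drawn, from left to right, this step is a 1,3-dipolar cycloaddition of a sulfine (a thiocarbonyl oxide) to an alkene. Read from the labels, C9 is the methylene carbon of `[CH2:9]=[S+:2][O-:1]`, doubly bonded to the positively charged S2, and S2 also carries O1, the atom with the negative charge. C9 and O1 are therefore the two ends of a chain of three atoms. In `C/[CH:4]=[CH:7]\C(F)(F)F`, C4 carries the methyl group, C7 carries the trifluoromethyl group, and a double bond joins the two. Two bonds form, C9-C4 and O1-C7. C9-S2 drops to a single bond, and C4-C7 drops to a single bond. The product `C[C@H]1CSO[C@H]1C(F)(F)F` is a neutral five-membered ring as drawn, in which the methyl-bearing carbon stands next to the methylene carbon and the trifluoromethyl-bearing carbon stands next to the oxygen. The transition state is endo, with the methyl group as the reference group.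

The saddle point and the minima on both sides were optimised at B3LYP-D3(BJ)/def2-SVP, and every other level named below is a single point on those geometries. Two questions are open. How high does the saddle point lie above the separated molecules, and how far does that number differ from one level to another? The level is B3LYP-D3(BJ)/def2-SVP in the gas phase and the energies are given in electronic energy, unless something else is named; a barrier is counted from the separated molecules.

The shifts come before the barriers, each one counted from the geometry's own level. The level to start with shares its basis set with the geometry's own. Going from B3LYP-D3(BJ)/def2-SVP to B3LYP/def2-SVP//B3LYP-D3(BJ)/def2-SVP, in electronic energy in the gas phase, raises the barrier, counted from the separated molecules, by 8.0 kcal/mol. The next two levels share one functional and differ in basis set. Going from B3LYP-D3(BJ)/def2-SVP to M06-2X/6-31G(d)//B3LYP-D3(BJ)/def2-SVP, in electronic energy in the gas phase, raises the barrier, counted from the separated molecules, by 2.5 kcal/mol. Beside this stands the second member of the pair. Going from B3LYP-D3(BJ)/def2-SVP to M06-2X/6-311+G(d,p)//B3LYP-D3(BJ)/def2-SVP, in electronic energy in the gas phase, raises the barrier, counted from the separated molecules, by 5.0 kcal/mol. The last two levels share one basis set and differ in functional. Going from B3LYP-D3(BJ)/def2-SVP to PBE0-D3(BJ)/def2-TZVP//B3LYP-D3(BJ)/def2-SVP, in electronic energy in the gas phase, raises the barrier, counted from the separated molecules, by 8.3 kcal/mol. The series closes with the remaining level. Going from B3LYP-D3(BJ)/def2-SVP to ωB97M-V/def2-TZVP//B3LYP-D3(BJ)/def2-SVP, in electronic energy in the gas phase, raises the barrier, counted from the separated molecules, by 11.9 kcal/mol.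

Now the barriers themselves, in the same order of levels. The list opens with a barrier in electronic energy above the separated molecules at B3LYP-D3(BJ)/def2-SVP in the gas phase that comes to 9.7 kcal/mol. Next stands a barrier in electronic energy above the separated molecules at B3LYP/def2-SVP//B3LYP-D3(BJ)/def2-SVP in the gas phase that comes to 17.7 kcal/mol. The pair with one functional consists of a barrier in electronic energy above the separated molecules at M06-2X/6-31G(d)//B3LYP-D3(BJ)/def2-SVP in the gas phase that comes to 12.2 kcal/mol and a barrier in electronic energy above the separated molecules at M06-2X/6-311+G(d,p)//B3LYP-D3(BJ)/def2-SVP in the gas phase that comes to 14.7 kcal/mol. The pair with one basis set consists of a barrier in electronic energy above the separated molecules at PBE0-D3(BJ)/def2-TZVP//B3LYP-D3(BJ)/def2-SVP in the gas phase that comes to 18.0 kcal/mol and a barrier in electronic energy above the separated molecules at ωB97M-V/def2-TZVP//B3LYP-D3(BJ)/def2-SVP in the gas phase that comes to 21.5 kcal/mol.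

The other end of the path remains open: where does the ring product lie against the two starting molecules? The same order of levels applies here. The series opens with a -45.8 kcal/mol reaction energy in electronic energy between the separate, relaxed molecules of the two sides at B3LYP-D3(BJ)/def2-SVP in the gas phase, and next to it stands a -38.9 kcal/mol reaction energy in electronic energy between the separate, relaxed molecules of the two sides at B3LYP/def2-SVP//B3LYP-D3(BJ)/def2-SVP in the gas phase. The pair with one functional has a -54.6 kcal/mol reaction energy in electronic energy between the separate, relaxed molecules of the two sides at M06-2X/6-31G(d)//B3LYP-D3(BJ)/def2-SVP in the gas phase and a -48.7 kcal/mol reaction energy in electronic energy between the separate, relaxed molecules of the two sides at M06-2X/6-311+G(d,p)//B3LYP-D3(BJ)/def2-SVP in the gas phase. The pair with one basis set has a -35.2 kcal/mol reaction energy in electronic energy between the separate, relaxed molecules of the two sides at PBE0-D3(BJ)/def2-TZVP//B3LYP-D3(BJ)/def2-SVP in the gas phase and a -35.3 kcal/mol reaction energy in electronic energy between the separate, relaxed molecules of the two sides at ωB97M-V/def2-TZVP//B3LYP-D3(BJ)/def2-SVP in the gas phase.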